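Student: How close can somebody come to this transition state from the drawn structures alone?

Let us begin with what the forecaster could see. It had the two drawn molecules, the product, the list of bonds that change, and the statement of what was asked. It had no energy, no distance and no bond order from any calculation. To fix the names: partner A is `[H]/[C-:8]=[N+:6](\O)C(C)=O`, which bears N6 and C8, and partner B is `C[CH3:4]`, which bears H4 and C4. In partner A, C8 is drawn with a negative formal charge and a double bond to the positively charged N6, which also carries a hydroxyl group and an acetyl group. The whole change is written as `[H]/[C-:8]=[N+:6](\O)C(C)=O.C[CH3:4]>>CC(=O)[N:6](O)[CH2:8][CH2:4]C`. Reading it atom by atom, C4-H4 breaks, C8-H4 forms and C8-C4 forms, so the three reacting atoms make a ring of three at the saddle point.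

Now the reasoning. The forecaster pictured C8 as a singlet carbene centre whose empty orbital is fed by the lone pair of the neighbouring nitrogen. It reasoned that the hydroxyl and acetyl groups on that nitrogen would weaken this donation. The forecaster argued that an unsubstituted carbene should insert almost freely, whereas a heteroatom-stabilised one should be reluctant. In the forecaster's view this carbene should lie between the two extremes, on the stabilised side, and ethane was thought to offer no help of its own. From this the forecaster inferred the height of the climb above the weak complex of the two molecules. For the geometry, the forecaster expected a clearly stretched carbon-hydrogen bond in ethane beside a still long carbon-carbon contact. As to position, the forecaster judged that a strong release of energy would offset the stabilisation of the carbene, so that the saddle point should be central.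

Then comes the calculation. For the geometry of the three-membered ring it gives lengths of 1.22 Å for C8-H4 and 2.28 Å for C8-C4 and 1.38 Å for C4-H4 at the transition state. For reference, the path starts with a C4-H4 distance of 1.10 Å at the reactant end of the path and ends with a C8-C4 distance of 1.53 Å at the product end of the path. Before reading how much each bond has changed, one convention is needed: bond orders are Wiberg bond orders in the IAO basis and charges are IAO charges, at B3LYP-D3(BJ)/def2-SVP. With that settled, the calculation finds that C4-H4 has covered 63% of the way to its product bond order at the transition state, and that C8-C4 has covered 49% of the way to its product bond order. As an average, the three forming and breaking bonds have made 58% of their change in bond order on average. On the course of the path, along the path the bonds change in one stage. The saddle point has a single imaginary frequency of 1138i cm-1, and of the stretching of the three forming and breaking bonds in the imaginary mode, C4-H4 makes up 77%. On the flow of charge, partner A has taken up 0.19 e of charge at the transition state.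

The energies need their convention too: barriers are counted from the complex of the two partners; unless something else is named they are given in electronic energy, in the gas phase, at ωB97M-V/def2-TZVP//B3LYP-D3(BJ)/def2-SVP. The calculation gives a 22.3 kcal/mol barrier in electronic energy above the complex of the two partners at ωB97M-V/def2-TZVP//B3LYP-D3(BJ)/def2-SVP in the gas phase. The other end of the path lies at a reaction energy of -63.9 kcal/mol in electronic energy between the minima at the two ends of the path at ωB97M-V/def2-TZVP//B3LYP-D3(BJ)/def2-SVP in the gas phase.

That leaves the verdicts, item by item. On the climb: the blind forecast of 28.0 kcal/mol for the barrier in electronic energy above the complex of the two partners at ωB97M-V/def2-TZVP//B3LYP-D3(BJ)/def2-SVP in the gas phase came out 5.7 kcal/mol too high. On the carbon-carbon contact: the blind forecast of 2.15 Å for C8-C4 at the transition state came out 0.13 Å too short, which counts as a hit. On the bond that ethane gives up: the forecast of 1.35 Å for C4-H4 came out 0.03 Å too short, which counts as a hit. On the position of the saddle point: the blind forecast that the transition state would be central holds: this is a central transition state.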